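The step `CC1(C)CC(=O)[N-:1][N+:8]1=[CH2:5].C[N:9]=[CH2:6]>>CC1(C)CC(=O)[N:1]2[N:8]1[CH2:5][CH2:6][N:9]2C` has to make two bonds, C5-C6 and N1-N9. In the cyclic partner, C5 is the methylene carbon on the ring nitrogen N8, which carries the formal positive charge, and N1 is the ring nitrogen beside the carbonyl group, which carries the formal negative charge. In the imine, C6 is the methylene carbon and N9 is the nitrogen bearing the methyl group. No drawn bond breaks outright: C5-N8 drops to a single bond, and C6-N9 drops to a single bond. With the two new bonds, N1, N8, C5, C6 and N9 close a ring of five atoms. The step drawn here, read from left to right, is a 1,3-dipolar cycloaddition of an azomethine imine to an imine. This way round is one of two ways in which these two partners could add; calculation alone does not settle which way such partners take in an experiment.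

How high is the barrier to this step? Is that height one number, or does it depend on the kind of energy quoted? How far does it move with the level of theory and with the medium? Unless something else is named, barriers are counted from the separated molecules and given in electronic energy, in the gas phase, at ωB97M-V/def2-TZVP//B3LYP-D3(BJ)/def2-SVP. On this footing, the calculation gives a 16.0 kcal/mol barrier at ωB97M-V/def2-TZVP//B3LYP-D3(BJ)/def2-SVP in the gas phase, in electronic energy, above the separated molecules.

The kinds of energy come next, beginning from that bare electronic value. With zero-point energy, the same saddle point has an 18.1 kcal/mol barrier at ωB97M-V/def2-TZVP//B3LYP-D3(BJ)/def2-SVP in the gas phase, in electronic energy with zero-point energy, above the separated molecules. Enthalpy brings a 17.2 kcal/mol barrier at ωB97M-V/def2-TZVP//B3LYP-D3(BJ)/def2-SVP in the gas phase, in enthalpy, above the separated molecules. The free energy of activation is the free energy of the saddle point minus that of the starting molecules, both taken at a stated temperature and standard state. The harmonic treatment gives that quantity as a 31.5 kcal/mol barrier at ωB97M-V/def2-TZVP//B3LYP-D3(BJ)/def2-SVP in the gas phase, in free energy (harmonic, 1 atm), above the separated molecules. A different treatment of the low modes yields a 31.4 kcal/mol barrier at ωB97M-V/def2-TZVP//B3LYP-D3(BJ)/def2-SVP in the gas phase, in free energy (low modes after Grimme, 1 atm), above the separated molecules. The remaining choice is the standard state, and here the two treatments yield a 29.6 kcal/mol barrier at ωB97M-V/def2-TZVP//B3LYP-D3(BJ)/def2-SVP in the gas phase, in free energy (harmonic, 1 M), above the separated molecules and a 29.5 kcal/mol barrier at ωB97M-V/def2-TZVP//B3LYP-D3(BJ)/def2-SVP in the gas phase, in free energy (low modes after Grimme, 1 M), above the separated molecules.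

The level of theory is the next thing to vary, on unchanged structures. With the saddle point and the minima on both sides kept as optimised at B3LYP-D3(BJ)/def2-SVP, the barrier in electronic energy above the separated molecules in the gas phase comes to 9.7 kcal/mol at B3LYP-D3(BJ)/def2-SVP, 14.8 kcal/mol at M06-2X/6-311+G(d,p), 11.6 kcal/mol at M06-2X/6-31G(d), 17.2 kcal/mol at M06-2X/def2-TZVP and 16.0 kcal/mol at ωB97M-V/def2-TZVP. Each of these can also be stated against the level of the geometry itself. In the smallest basis of the comparison, set against B3LYP-D3(BJ)/def2-SVP, M06-2X/6-31G(d)//B3LYP-D3(BJ)/def2-SVP raises the barrier, counted from the separated molecules, by 1.9 kcal/mol; both barriers are in electronic energy in the gas phase. Next, set against B3LYP-D3(BJ)/def2-SVP, M06-2X/6-311+G(d,p)//B3LYP-D3(BJ)/def2-SVP raises the barrier, counted from the separated molecules, by 5.1 kcal/mol; both barriers are in electronic energy in the gas phase. Finally, set against B3LYP-D3(BJ)/def2-SVP, M06-2X/def2-TZVP//B3LYP-D3(BJ)/def2-SVP raises the barrier, counted from the separated molecules, by 7.5 kcal/mol; both barriers are in electronic energy in the gas phase.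

The last variation is the surrounding medium, here two solvents, each treated by two continuum models. For the first solvent, going from the gas phase to the SMD (solvation model based on density) continuum model of toluene at B3LYP-D3(BJ)/def2-SVP, in electronic energy, raises the barrier, counted from the separated molecules, by 1.5 kcal/mol; going from the gas phase to a conductor-like polarizable continuum model of toluene at B3LYP-D3(BJ)/def2-SVP, in electronic energy, raises the barrier, counted from the separated molecules, by 3.0 kcal/mol. For the second, going from the gas phase to the SMD (solvation model based on density) continuum model of acetonitrile at B3LYP-D3(BJ)/def2-SVP, in electronic energy, raises the barrier, counted from the separated molecules, by 3.9 kcal/mol; going from the gas phase to a conductor-like polarizable continuum model of acetonitrile at B3LYP-D3(BJ)/def2-SVP, in electronic energy, raises the barrier, counted from the separated molecules, by 5.6 kcal/mol.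

What remains is where the step leads: the fused bicyclic product `CN1CCN2N1C(=O)CC2(C)C`. The step has a -6.6 kcal/mol reaction energy at B3LYP-D3(BJ)/def2-SVP in the gas phase, in electronic energy, between the minima at the two ends of the path. It also has a -10.7 kcal/mol reaction energy at ωB97M-V/def2-TZVP//B3LYP-D3(BJ)/def2-SVP in the gas phase, in electronic energy, between the minima at the two ends of the path.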